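I take the step as drawn: `N(c1nc2n(COCCO)ncc2c(=O)[nH]1)C(=O)c1ccc(-[c:11]2[n:5][n:9][c:7](C)[n:4][n:2]2)cc1.[CH:1]1=[CH:6]CC1>>c1(ccc(C(=O)Nc2[nH]c(=O)c3c(n(COCCO)nc3)n2)cc1)[C@:11]12[N:2]=[N:4][C@:7]([N:9]=[N:5]1)([C@H:1]1CC[C@@H:6]21)C`. The forecaster thought that the electron-poor tetrazine would react through its two ring carbons, C7 and C11. This is a cycloaddition of an alkene to a tetrazine, as far as the bicycle that still holds nitrogen.

I fix what the drawing shows before going on. In the substrate, C7 carries the methyl group and C11 carries the aryl ring. In the cyclobutene, C1 and C6 are the two alkene carbons. Two bonds form: C11-C6 and C7-C1. In the product, C6-C1 is a single bond. N4-N2 and N5-N9 are double bonds there. C7 and C11 each carry four single bonds in the product. That is the whole of what I can read off.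

Next comes the forecaster's case on the height of the barrier. The forecaster reasoned that the small ring should raise the alkene orbital. It reasoned that pyramidalising the alkene carbons should cost little. It judged this alkene more reactive than a plain cis alkene. It also judged it far less activated than a cyclopropene or a trans-cyclooctene. The forecaster thought the aryl ring with its para amide carbonyl should lower the acceptor orbital of the tetrazine slightly. It assumed the methyl group would be a weak donor. It argued that the tetrazine ring would have to pucker. The forecaster concluded with one figure for the barrier.

Now the forecaster's case on the two forming bonds. The forecaster reasoned that the two tetrazine carbons would differ. It thought C11 would be the more electrophilic carbon, with the larger acceptor coefficient. It thought C11 could also spread developing charge into the ring. It assumed the methyl group would slightly deactivate C7. The forecaster expected C11-C6 to be the shorter forming bond at the transition state. It expected C7-C1 to be the longer one. Each of the two bonds got its own figure.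

I stop with the forecast here and open the calculation.

The source of structures and energies is OrbMol v2 (a neural network potential). The potential imitates ωB97M-V/def2-TZVPD. A small network trained on related steps at the potential's target DFT level corrected geometries and energies alike. Gas-phase electronic energy is meant, measured from the two partners' complex.

Barrier comes first. The step has a 14.4 kcal/mol barrier, and the blind forecast of 16.0 kcal/mol for the barrier lay 1.6 kcal/mol too high. For the step as a whole I note a -23.8 kcal/mol reaction energy, between the minima at either end. Only one starting conformer and arrangement of the partners was followed.

Now the bonds. Bond orders (Wiberg) and charges are from GFN2-xTB. I begin with the alkene carbons, where the computation returns a bond order of 1.52 for C6-C1 in the transition structure. Next I go around C11 and read a bond order of 1.24 for N2-C11 and a bond order of 1.23 for C11-N5. Around C7 I read a bond order of 1.23 for C7-N4 and a bond order of 1.23 for C7-N9. The two nitrogen pairs show a bond order of 1.54 for N4-N2 and a bond order of 1.55 for N5-N9. The new bonds carry a bond order of 0.27 for C11-C6 and a bond order of 0.31 for C7-C1.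

Lengths remain, and I want the reference values in hand. They are a C11-C6 distance of 1.55 Å at the product end and a C7-C1 distance of 1.54 Å at the product end of the path.

One forming bond now. The saddle point has a C11-C6 length of 2.18 Å in the transition state, and the guess of 2.14 Å for C11-C6 proved 0.04 Å too short.

Then the other one. The computed structure has C7-C1 measuring 2.12 Å at the saddle point, and the guess of 2.27 Å for C7-C1 was 0.15 Å too long. The guess that C11-C6 would be the shorter forming bond did not hold.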